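In `[H]/N=C(/C)N[CH2:7][C:3]#[N:8]>>[H]/N=C(/C)N[CH2:7][N+:8]#[C-:3]`, the methylene carbon C7 carries two groups: an amidine nitrogen and the cyano group, attached through C3. A carbon-nitrogen bond forms and a carbon-carbon bond breaks: this pattern the step shares with the other members of its class, steps that start from one molecule, all from two public data sets, all recomputed at one level. For the class it counts which bonds change and which of them share an atom, nothing else in the molecule; no member has more than 10 non-hydrogen atoms. The reactant `[H]/N=C(/C)N[CH2:7][C:3]#[N:8]` is an acetamidine with a cyanomethyl substituent on its singly bonded nitrogen, which also bears one hydrogen. The amidine carbon carries a methyl group and a double bond to a second nitrogen, and that nitrogen bears a hydrogen of its own. Besides the amidine nitrogen and C3, C7 holds two hydrogens. The cyano group is a triple bond between C3 and N8, with C3 bonded to C7 and N8 terminal. The two bonds that change share C7: C7-C3 breaks and C7-N8 forms, so C7 exchanges one end of the cyano unit for the other. The product `[H]/N=C(/C)N[CH2:7][N+:8]#[C-:3]` is an isocyanide. Its new C7-N8 bond places N8 between C7 and C3 with a formal positive charge, and C3 is now the terminal atom, with a formal negative charge and a triple bond to N8 as its only bond. The two barriers told here count from the minimum at the reactant end of the path; in this class one molecule passes through the saddle point; all at B3LYP-D3(BJ)/def2-SVP in the gas phase, the geometries and harmonic frequencies too. Vibrations keep half a quantum each even at absolute zero: the zero-point energy; its change on the way to the saddle point goes into the barrier. For this step the calculation gives 52.2 kcal/mol in electronic energy and 50.5 kcal/mol with zero-point energy: its correction is -1.7 kcal/mol. The class is counted over 250 steps: their median correction is -2.1 kcal/mol, and four in five of them fall between -3.1 kcal/mol and -1.7 kcal/mol; the step told here lies at the upper end of that range. To estimate a further step of this class, take 2.1 kcal/mol off its electronic barrier and expect to be within 1.0 kcal/mol, as for at least four in five counted steps. Applied here the rule yields 50.1 kcal/mol, the calculation 50.5 kcal/mol; that leaves 0.4 kcal/mol, which is inside the margin.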